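Question: what barrier does the step `O=[C:5]=[CH:7]/[CH:8]=[CH:6]\[CH:4]=[CH:9]\Cl>>O=[C:5]1[CH:7]=[CH:8][CH:6]=[CH:4][C@@H:9]1Cl` carry in two kinds of calculation, where does it stand among the steps of its class, and what is to be allowed for on a next one?

As drawn, C5 is the ketene carbon, bearing the oxygen and doubly bonded to C7, while C9 is the other end of the chain, bearing one hydrogen and the chlorine; its neighbour C4 bears only hydrogen. The step drawn here, read from left to right, is a six-electron ring closure of a dienylketene to a cyclohexa-2,4-dienone. Across C8-C6 the chain is drawn cis, with C7 and C4 on the same side. C5-C9 forms and closes a six-membered ring of carbon atoms. C5-C7, C8-C6 and C4-C9 each drop to a single bond; C7-C8 and C6-C4 each rise to a double bond. In the product, C5 is a ring ketone carbon and C9, bonded to it, is a stereocentre bearing hydrogen and chlorine, drawn as a single enantiomer.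

On geometries from B3LYP-D3(BJ)/def2-SVP throughout: electronic energies in the gas phase, with barriers from the minimum at the reactant end of the path. 7.5 kcal/mol at B3LYP-D3(BJ)/def2-SVP, 8.4 kcal/mol at B3LYP-D3(BJ)/def2-TZVP: this step's barrier moves by +0.9 kcal/mol between the two. Eight of ten of the 62 steps of its class computed alike show a move between +0.8 kcal/mol and +1.2 kcal/mol, with a median of +1.0 kcal/mol: this step lies inside that span. For a next step computed alike expect the barrier at B3LYP-D3(BJ)/def2-TZVP within 0.2 kcal/mol of its barrier at B3LYP-D3(BJ)/def2-SVP plus the class's median: of the steps counted, eight of ten or more bear that out. Taken as it is, this step's barrier at B3LYP-D3(BJ)/def2-SVP misses the one at B3LYP-D3(BJ)/def2-TZVP by 0.9 kcal/mol; the sum with the median, 8.5 kcal/mol, is 0.1 kcal/mol off, within the allowance. This step belongs to the 62 steps counted.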